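Take nothing on trust, and start where every bond is still as drawn. At the reactant end of the path stand two partners, `[N-]=[N+]=O` and `C#Cc1ncco1`. The step as drawn, with labels on the reacting atoms, is `[N-:4]=[N+:9]=[O:8].c1coc([C:1]#[CH:3])n1>>c1coc(-[c:1]2[n:4][n:9][o:8][cH:3]2)n1`.

The step drawn here, read from left to right, is a 1,3-dipolar cycloaddition of nitrous oxide to an alkyne.

Read the drawing atom by atom. The partner `[N-:4]=[N+:9]=[O:8]` is a chain of three atoms: N4 at one end, N9 in the middle, O8 at the other end. N9 carries a formal positive charge and N4 a formal negative one. In `[CH:3]#[C:1]c1ncco1`, C1 and C3 are the two alkyne carbons. C1 is bonded to a ring carbon that stands between the ring oxygen and the ring nitrogen, and C3 carries the lone hydrogen. That ring has five atoms, and the drawing leaves it as it is.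

Now the right-hand side. Two bonds form, O8-C3 and N4-C1, and the drawing shows none that breaks. A new ring of five atoms results, with N9 between N4 and O8, and both formal charges are gone from the drawing. The new ring is joined to the old one through C1.

So much the drawing gives. What lies beyond it needs terms that are pinned down. Here, the level is B3LYP-D3(BJ)/def2-SVP in the gas phase, the energies are given in electronic energy and a barrier is counted from the complex of the two partners, unless something else is named. Likewise, by bond order is meant the Wiberg bond order in the IAO basis, by charge the IAO charge.

Where does the transition state lie? 34% of the stretch of the path in which the bonds change lies before the transition state.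

What do the gaps between O8 and C3 and between N4 and C1 measure at that point, and what bond orders do they carry? Once 34% of the stretch of the path in which the bonds change lies behind, the electronic energy at B3LYP-D3(BJ)/def2-SVP in the gas phase has come to 27.6 kcal/mol above the complex of the two partners; O8-C3 measures 2.08 Å (bond order 0.31), N4-C1 measures 2.09 Å (0.35).

How high is the climb, then, and does one level of theory suffice to state it? The calculation gives a barrier of 27.6 kcal/mol in electronic energy above the complex of the two partners at B3LYP-D3(BJ)/def2-SVP in the gas phase. Beside it stands a barrier of 31.3 kcal/mol in electronic energy above the complex of the two partners at ωB97M-V/def2-TZVP//B3LYP-D3(BJ)/def2-SVP in the gas phase.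

Is this transition state early or late? Early or late is judged here by the bond orders: on average the two forming bonds have come 27% of their way at the transition state (early under 40%, late over 60%), which makes it early; the place on the way, in per cent of the stretch, is a second measure.

Along the path the bonds change in one stage.

Back to O8-C3 and N4-C1: how long are they, and what bond orders do they reach, at a point close to the end of the stretch? Once 96% of the stretch of the path in which the bonds change lies behind, the electronic energy at B3LYP-D3(BJ)/def2-SVP in the gas phase has come to 31.6 kcal/mol below the complex of the two partners; O8-C3 measures 1.41 Å (bond order 1.10), N4-C1 measures 1.46 Å (1.13).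

The path goes on beyond the point at 96% of that stretch: the energy there is still 10.9 kcal/mol above the minimum at the product end of the path. The step as a whole has a reaction energy that comes to -42.5 kcal/mol in electronic energy between the minima at the two ends of the path at B3LYP-D3(BJ)/def2-SVP in the gas phase.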